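How high is the barrier of the step `CO[C:1](=O)[C@:5]1(C)[CH:9]=[CH:3][C:7](C(C)=O)=[CH:2]1>>CO[C:1](=O)[C@@H:2]1[C:5](C)=[CH:9][CH:3]=[C:7]1C(C)=O`, and what number does each level of theory give for it on the same structures?

C1-C2 forms and C1-C5 breaks. The step drawn here, read from left to right, is a [1,5]-sigmatropic shift of an acyl group around a cyclopentadiene ring. In the reactant the five-membered ring runs C5, C9, C3, C7, C2; C5 carries the methyl group and the ester group, C7 carries the acetyl group, and C2 carries a hydrogen. In the product C2 carries both that hydrogen and the ester group, and C5 keeps the methyl group. The ring's double bonds move as well: C5-C9 rises to a double bond, C7-C3 rises to a double bond, C2-C7 drops to a single bond and C3-C9 drops to a single bond.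

What does the passage of the ester carbon cost, and where does the product stand against the reactant? The saddle point and the minima on both sides were optimised at B3LYP-D3(BJ)/def2-SVP, and each further level here is a single point on those structures. The level here is B3LYP-D3(BJ)/def2-SVP in the gas phase and the kind of energy electronic energy, save where another is named; a barrier is measured from the reactant at its lowest located minimum. On its way across the ring edge, the ester carbon C1 meets a barrier above the reactant at its lowest located minimum, in electronic energy at B3LYP-D3(BJ)/def2-SVP in the gas phase that comes to 25.6 kcal/mol. The two ends of the path are separated by a reaction energy between the reactant and the product, each at its lowest located minimum, in electronic energy at B3LYP-D3(BJ)/def2-SVP in the gas phase that comes to -7.8 kcal/mol.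

What do the other levels give? Two of them share one basis set. The first of this pair returns a barrier above the reactant at its lowest located minimum, in electronic energy at B3LYP/6-31G(d)//B3LYP-D3(BJ)/def2-SVP in the gas phase that comes to 25.6 kcal/mol. For the two ends of the path it returns a reaction energy between the reactant and the product, each at its lowest located minimum, in electronic energy at B3LYP/6-31G(d)//B3LYP-D3(BJ)/def2-SVP in the gas phase that comes to -7.3 kcal/mol. In electronic energy in the gas phase, the change from B3LYP-D3(BJ)/def2-SVP to B3LYP/6-31G(d)//B3LYP-D3(BJ)/def2-SVP moves the barrier, counted from the reactant at its lowest located minimum, by 0.0 kcal/mol, which counts as about the same.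

The second of the pair yields a barrier above the reactant at its lowest located minimum, in electronic energy at M06-2X/6-31G(d)//B3LYP-D3(BJ)/def2-SVP in the gas phase that comes to 26.2 kcal/mol. Its figure for the two ends is a reaction energy between the reactant and the product, each at its lowest located minimum, in electronic energy at M06-2X/6-31G(d)//B3LYP-D3(BJ)/def2-SVP in the gas phase that comes to -5.8 kcal/mol. In electronic energy in the gas phase, the change from B3LYP-D3(BJ)/def2-SVP to M06-2X/6-31G(d)//B3LYP-D3(BJ)/def2-SVP moves the barrier, counted from the reactant at its lowest located minimum, by 0.6 kcal/mol, which counts as about the same.

Then come two levels that differ in basis set alone. The first of these assigns the step a barrier above the reactant at its lowest located minimum, in electronic energy at ωB97X-D/def2-SVP//B3LYP-D3(BJ)/def2-SVP in the gas phase that comes to 27.1 kcal/mol. The ends of the path stand apart by a reaction energy between the reactant and the product, each at its lowest located minimum, in electronic energy at ωB97X-D/def2-SVP//B3LYP-D3(BJ)/def2-SVP in the gas phase that comes to -6.9 kcal/mol. In electronic energy in the gas phase, the change from B3LYP-D3(BJ)/def2-SVP to ωB97X-D/def2-SVP//B3LYP-D3(BJ)/def2-SVP raises the barrier, counted from the reactant at its lowest located minimum, by 1.5 kcal/mol.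

The second assigns the step a barrier above the reactant at its lowest located minimum, in electronic energy at ωB97X-D/def2-TZVP//B3LYP-D3(BJ)/def2-SVP in the gas phase that comes to 27.8 kcal/mol. Its value for the ends is a reaction energy between the reactant and the product, each at its lowest located minimum, in electronic energy at ωB97X-D/def2-TZVP//B3LYP-D3(BJ)/def2-SVP in the gas phase that comes to -6.3 kcal/mol. In electronic energy in the gas phase, the change from B3LYP-D3(BJ)/def2-SVP to ωB97X-D/def2-TZVP//B3LYP-D3(BJ)/def2-SVP raises the barrier, counted from the reactant at its lowest located minimum, by 2.2 kcal/mol.

One level remains. Here the step has a barrier above the reactant at its lowest located minimum, in electronic energy at PBE0-D3(BJ)/def2-TZVP//B3LYP-D3(BJ)/def2-SVP in the gas phase that comes to 24.4 kcal/mol. The ends of the path are separated by a reaction energy between the reactant and the product, each at its lowest located minimum, in electronic energy at PBE0-D3(BJ)/def2-TZVP//B3LYP-D3(BJ)/def2-SVP in the gas phase that comes to -7.5 kcal/mol. In electronic energy in the gas phase, the change from B3LYP-D3(BJ)/def2-SVP to PBE0-D3(BJ)/def2-TZVP//B3LYP-D3(BJ)/def2-SVP lowers the barrier, counted from the reactant at its lowest located minimum, by 1.2 kcal/mol.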